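`Fc1ccc(/[N:7]=[CH:2]/[C:3]2=[C:6]([CH3:9])CCC2)cc1`

In the structure on the left, N7 carries a phenyl ring with fluorine para to it and is double-bonded to C2. C2 stands on C3, C3 is double-bonded to C6 inside a five-membered carbon ring, and C6 bears the methyl carbon C9. The step as drawn is `Fc1ccc(/[N:7]=[CH:2]/[C:3]2=[C:6]([CH3:9])CCC2)cc1>>Fc1ccc([NH:7]/[CH:2]=[C:3]2/CCC[C:6]2=[CH2:9])cc1`. What has to change? H9-C9 breaks and H9-N7 forms. C9-C6 rises to a double bond, as does C3-C2, while C6-C3 and C2-N7 each drop to a single bond. On the right, C9 is a methylene end and N7 bears the former H9 beside its ring. The step drawn here, read from left to right, is a [1,5] sigmatropic shift of hydrogen from a methyl group, cis to the imine carbon and facing the lone pair of nitrogen, to the nitrogen of a 1-azadiene, giving a dienamine.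

Where do the structures come from? The saddle point and the minima on both sides were optimised at B3LYP-D3(BJ)/def2-SVP in the gas phase, and every other level here is a single point on those geometries. So what does the barrier come to at each level, and how far apart do the numbers stand? Unless something else is named, an energy here is an electronic energy at B3LYP-D3(BJ)/def2-SVP in the gas phase and a barrier is counted from the reactant at its lowest located minimum. The starting figure is a barrier of 28.9 kcal/mol above the reactant at its lowest located minimum, in electronic energy at B3LYP-D3(BJ)/def2-SVP in the gas phase.

What comes from the level that leaves out the dispersion term? That level returns a barrier of 30.0 kcal/mol above the reactant at its lowest located minimum, in electronic energy at B3LYP/def2-SVP//B3LYP-D3(BJ)/def2-SVP in the gas phase. Another functional on the same basis set yields a barrier of 27.1 kcal/mol above the reactant at its lowest located minimum, in electronic energy at PBE0-D3(BJ)/def2-SVP//B3LYP-D3(BJ)/def2-SVP in the gas phase. With the basis set changed, the calculation has a barrier of 29.1 kcal/mol above the reactant at its lowest located minimum, in electronic energy at PBE0-D3(BJ)/def2-TZVP//B3LYP-D3(BJ)/def2-SVP in the gas phase. Two functionals remain on that basis set. The first brings a barrier of 32.6 kcal/mol above the reactant at its lowest located minimum, in electronic energy at ωB97X-D/def2-TZVP//B3LYP-D3(BJ)/def2-SVP in the gas phase. The second brings a barrier of 33.3 kcal/mol above the reactant at its lowest located minimum, in electronic energy at ωB97M-V/def2-TZVP//B3LYP-D3(BJ)/def2-SVP in the gas phase.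

What separates product from reactant at these same levels? The starting figure here is a reaction energy of 5.8 kcal/mol between the reactant and the product, each at its lowest located minimum, in electronic energy at B3LYP-D3(BJ)/def2-SVP in the gas phase. The level that leaves out the dispersion term returns a reaction energy of 6.7 kcal/mol between the reactant and the product, each at its lowest located minimum, in electronic energy at B3LYP/def2-SVP//B3LYP-D3(BJ)/def2-SVP in the gas phase. The next two levels bring a reaction energy of 5.6 kcal/mol between the reactant and the product, each at its lowest located minimum, in electronic energy at PBE0-D3(BJ)/def2-SVP//B3LYP-D3(BJ)/def2-SVP in the gas phase, and then a reaction energy of 6.8 kcal/mol between the reactant and the product, each at its lowest located minimum, in electronic energy at PBE0-D3(BJ)/def2-TZVP//B3LYP-D3(BJ)/def2-SVP in the gas phase. The last two bring a reaction energy of 7.1 kcal/mol between the reactant and the product, each at its lowest located minimum, in electronic energy at ωB97X-D/def2-TZVP//B3LYP-D3(BJ)/def2-SVP in the gas phase, and then a reaction energy of 7.6 kcal/mol between the reactant and the product, each at its lowest located minimum, in electronic energy at ωB97M-V/def2-TZVP//B3LYP-D3(BJ)/def2-SVP in the gas phase.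

Now each barrier has to be set against the reference, in the same order. What is the share of the dispersion term? At B3LYP-D3(BJ)/def2-SVP, in electronic energy, the D3(BJ) dispersion term lowers the barrier, counted from the reactant at its lowest located minimum, by 1.1 kcal/mol. And the next level? With B3LYP-D3(BJ)/def2-SVP as the reference, PBE0-D3(BJ)/def2-SVP//B3LYP-D3(BJ)/def2-SVP gives a barrier, counted from the reactant at its lowest located minimum, that is 1.8 kcal/mol lower, in electronic energy in the gas phase. What happens once the basis set is changed? With B3LYP-D3(BJ)/def2-SVP as the reference, PBE0-D3(BJ)/def2-TZVP//B3LYP-D3(BJ)/def2-SVP moves the barrier, counted from the reactant at its lowest located minimum, by no more than 0.2 kcal/mol, in electronic energy in the gas phase: the two values count as about the same. Two levels are left to check. For the first, with B3LYP-D3(BJ)/def2-SVP as the reference, ωB97X-D/def2-TZVP//B3LYP-D3(BJ)/def2-SVP gives a barrier, counted from the reactant at its lowest located minimum, that is 3.7 kcal/mol higher, in electronic energy in the gas phase. For the second, with B3LYP-D3(BJ)/def2-SVP as the reference, ωB97M-V/def2-TZVP//B3LYP-D3(BJ)/def2-SVP gives a barrier, counted from the reactant at its lowest located minimum, that is 4.4 kcal/mol higher, in electronic energy in the gas phase.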